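Let us take today's case from the point of view of somebody with no computer at hand. What could the forecaster see? The drawn structures, the bonds that change, and what was being asked. What could it not see? Any number from the calculation.

Here is the reaction with labels on the reacting atoms: `C/[C:5](=[CH:2]\O)[C:4](C)(O)[CH:7]=O>>C/[C:5]([CH:2](O)[CH:7]=O)=[C:4](/C)O`. Read the reactant `C/[C:5](=[CH:2]\O)[C:4](C)(O)[CH:7]=O` with me. The formyl carbon C7 is bonded to C4, which also carries a methyl group and a hydroxyl group. C5 carries a methyl group and is doubly bonded to C2, which carries a hydroxyl group. Now read the product `C/[C:5]([CH:2](O)[CH:7]=O)=[C:4](/C)O`. C7-C2 forms and C4-C7 breaks. C4-C5 rises to a double bond, and C5-C2 drops to a single bond. The reacting atoms C2, C5, C4 and C7 make a ring of four atoms at the saddle point.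

How did the forecast run? The forecaster reasoned that the formyl group shifts in a single act, bridging the three-carbon unit in a roughly symmetric arrangement. The forecaster judged that both sides are alike in type, an enol plus a hydroxy aldehyde on each. It expected the product to sit close to the reactant in energy, and so it expected a central transition state. The two changing bonds should then be nearly equal in length, it thought, with the forming one expected to be marginally the longer. The forecaster held that a bridging carbon would be only weakly bound to its two neighbours, so both distances should be well stretched. For the barrier, the forecaster argued that such a shift of a carbon group is electronically awkward, and that no acid or base would help in the gas phase. It expected the two hydroxyl groups to ease the cost slightly.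

Now to the calculation, geometry first. The saddle point shows C7-C2 at 1.95 Å and C4-C7 at 1.95 Å at the transition state. How far has each bond come? A word on terms: by bond order is meant the Wiberg bond order in the IAO basis, by charge the IAO charge, at B3LYP-D3(BJ)/def2-SVP on the data set's geometries. On the two bonds of the shift: C7-C2 stands at 50% of its change in bond order at the transition state, and C4-C7 stands at 51% of its change in bond order. The framework bonds show a C4-C5 bond order of 1.19 and a C5-C2 bond order of 1.22.

How high is the barrier? The convention comes before the numbers: energies are given in electronic energy at B3LYP-D3/TZVP in the gas phase, unless something else is named, and a barrier is counted from the reactant as the data set optimised it on its own. The energies are the RGD1 data set's own, at B3LYP-D3/TZVP; the set assigned the saddle point to this reaction with a trained classifier and reports no path followed from it at a DFT level; bond orders and charges are ours, at B3LYP-D3(BJ)/def2-SVP on the data set's geometries. The calculation gives a barrier of 58.8 kcal/mol in electronic energy at B3LYP-D3/TZVP in the gas phase (above the reactant as the data set optimised it on its own). Between the two sides it gives a reaction energy of -1.9 kcal/mol in electronic energy at B3LYP-D3/TZVP in the gas phase (between the molecules of the two sides, each as the data set optimised it on its own). For the way back it gives a 60.7 kcal/mol reverse barrier in electronic energy at B3LYP-D3/TZVP in the gas phase (above the product as the data set optimised it on its own).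

Now take the guesses one at a time. On the position of the saddle point: the blind forecast that the transition state would be central holds: the transition state is central. On the forming bond: the blind forecast of 2.18 Å for C7-C2 at the transition state came out 0.23 Å too long. On the breaking bond: the forecast of 2.12 Å for C4-C7 came out 0.17 Å too long. On the height: the blind forecast of 38.0 kcal/mol for the barrier in electronic energy at B3LYP-D3/TZVP in the gas phase (above the reactant as the data set optimised it on its own) came out 20.8 kcal/mol too low.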